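I start with what is drawn. The reactant is `C=[C:1]=[N+:8]=[C:2](N)[C-:6](C)C`. C6 carries a formal negative charge and two methyl groups. C6 is bonded to C2, and C2 bears an amino group. C2 is bonded to N8, which carries the formal positive charge. N8 is bonded to C1, and C1 holds a terminal methylene group. The product is `C=[C:1]1[N:8]=[C:2](N)[C:6]1(C)C`.

What has to happen? C6-C1 forms. No bond is cut. C1, N8, C2 and C6 then make a ring of four atoms, so the chain closes on itself. The methylene group stays outside the ring on C1. The two methyl groups stay on C6.

What would one guess from the drawing alone? The forecaster reasoned that a negative carbon and a positive cumulated unit in one molecule should cancel each other readily. It reasoned that the closure should therefore need little reorganisation, so the new bond should still be long at the saddle point. The forecaster thought that folding the chain into a small ring would add to the cost. It thought that the two methyl groups and the amino group would add to it as well. On balance a small climb was expected.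

Now the geometry. The calculation gives a C6-C1 distance of 2.18 Å at the transition state, against a C6-C1 distance of 1.54 Å at the product end of the path. On that distance, the blind forecast of 2.25 Å for C6-C1 at the transition state came out 0.07 Å too long, which counts as a hit.

How far along is the bond? A note on terms: by bond order is meant the Wiberg bond order in the IAO basis, by charge the IAO charge, at B3LYP-D3(BJ)/def2-SVP. The calculation gives C6-C1 with a bond order of 0.42 at the transition state, and C6-C1 has covered 40% of the way to its product bond order. As for the place on the path, the transition state is early. Are C6 and C1 charged the way the drawing says? The calculation puts -0.06 e on C6 at the reactant end of the path and 0.21 e on C1.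

Now I need energies. The convention: what follows is electronic energy at ωB97M-V/def2-TZVP on geometries from B3LYP-D3(BJ)/def2-SVP in the gas phase wherever nothing else is named, with each barrier counted from the minimum at the reactant end of the path. Where does the step end? The calculation gives a reaction energy of -15.4 kcal/mol in electronic energy between the minima at the two ends of the path at ωB97M-V/def2-TZVP//B3LYP-D3(BJ)/def2-SVP in the gas phase. How high is the climb? The calculation gives a barrier of 28.8 kcal/mol in electronic energy above the minimum at the reactant end of the path at ωB97M-V/def2-TZVP//B3LYP-D3(BJ)/def2-SVP in the gas phase. On the height, the blind forecast of 8.0 kcal/mol for the barrier in electronic energy above the minimum at the reactant end of the path at ωB97M-V/def2-TZVP//B3LYP-D3(BJ)/def2-SVP in the gas phase came out 20.8 kcal/mol too low.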